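The reaction as drawn is `C=CC[N+:6](=[CH2:5])[O-:4].CO/[CH:1]=[CH:2]/C#N>>C=CC[N:6]1[CH2:5][C@@H:1](OC)[C@H:2](C#N)[O:4]1`. On the left, C5 is a methylene end with two hydrogens, double-bonded to N6, and N6 also carries O4 and an allyl group. On the alkene, C1 carries a methoxy group and C2 carries a cyano group, and each of these two carbons keeps one hydrogen. The step drawn here, read from left to right, is a 1,3-dipolar cycloaddition of a nitrone to an alkene. C5-C1 and O4-C2 are the two bonds that form. The product holds a five-membered ring with nitrogen and oxygen side by side.

The forecaster reasoned that the open methylene end should make this nitrone quite reactive. It reasoned that a small dipole and a polarized alkene should give a barrier below that of an unactivated alkene. It thought that substitution at both alkene carbons should raise that barrier somewhat. The forecaster assumed that uneven growth of the two new bonds should lower the barrier further. For the overall energy, the forecaster reasoned that two new sigma bonds in place of one pi bond and the weaker nitrone pi interaction should make the step exothermic. It expected the new ring and the lost conjugation of the methoxy and cyano groups to temper that.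

To put numbers on this, what follows is electronic energy at ωB97M-V/def2-TZVP on geometries from B3LYP-D3(BJ)/def2-SVP in the gas phase, with each barrier counted from the separated molecules, wherever nothing else is named. The calculation finds a barrier of 18.7 kcal/mol above the separated molecules, in electronic energy at ωB97M-V/def2-TZVP//B3LYP-D3(BJ)/def2-SVP in the gas phase. On the height of that climb, the blind forecast of 13.5 kcal/mol for the barrier in electronic energy above the separated molecules at ωB97M-V/def2-TZVP//B3LYP-D3(BJ)/def2-SVP in the gas phase proved 5.2 kcal/mol too low.

A barrier can be quoted in other kinds of energy too. Zero-point energy is the vibrational energy that a molecule keeps even at absolute zero. With it included, the climb stands at a barrier of 19.9 kcal/mol above the separated molecules, in electronic energy with zero-point energy at ωB97M-V/def2-TZVP//B3LYP-D3(BJ)/def2-SVP in the gas phase. Next comes a barrier of 19.3 kcal/mol above the separated molecules, in enthalpy at ωB97M-V/def2-TZVP//B3LYP-D3(BJ)/def2-SVP in the gas phase. Then comes a barrier of 32.7 kcal/mol above the separated molecules, in free energy (harmonic, 1 atm) at ωB97M-V/def2-TZVP//B3LYP-D3(BJ)/def2-SVP in the gas phase. Going from electronic energy to free energy (harmonic, 1 atm) at B3LYP-D3(BJ)/def2-SVP in the gas phase raises the barrier, counted from the separated molecules, by 14.0 kcal/mol. The low modes can be treated in a second way. That version comes to a barrier of 33.4 kcal/mol above the separated molecules, in free energy (low modes after Grimme, 1 atm) at ωB97M-V/def2-TZVP//B3LYP-D3(BJ)/def2-SVP in the gas phase. Changing the standard state gives a further pair of values. The first of the pair is a barrier of 30.8 kcal/mol above the separated molecules, in free energy (harmonic, 1 M) at ωB97M-V/def2-TZVP//B3LYP-D3(BJ)/def2-SVP in the gas phase. The second is a barrier of 31.6 kcal/mol above the separated molecules, in free energy (low modes after Grimme, 1 M) at ωB97M-V/def2-TZVP//B3LYP-D3(BJ)/def2-SVP in the gas phase.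

So far every count has started from the separated molecules. The other starting point is the complex that the two partners form. From there the calculation shows a barrier of 27.8 kcal/mol above the complex of the two partners, in electronic energy at ωB97M-V/def2-TZVP//B3LYP-D3(BJ)/def2-SVP in the gas phase. The same starting point carries a barrier of 30.3 kcal/mol above the complex of the two partners, in free energy (harmonic, 1 atm) at ωB97M-V/def2-TZVP//B3LYP-D3(BJ)/def2-SVP in the gas phase. For the distance between these two zeros, counted from the complex of the two partners the barrier in electronic energy at B3LYP-D3(BJ)/def2-SVP in the gas phase is 12.2 kcal/mol higher than counted from the separated molecules. The depth of the complex is no sharp number here: in a double-zeta basis close partners borrow each other's basis functions, and that lowers both the complex and the transition state by a few kcal/mol against the separated molecules.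

Last comes where the step leads. The step delivers a reaction energy that comes to -25.8 kcal/mol between the separate, relaxed molecules of the two sides, in electronic energy at ωB97M-V/def2-TZVP//B3LYP-D3(BJ)/def2-SVP in the gas phase. The blind forecast of -28.0 kcal/mol for the reaction energy in electronic energy between the separate, relaxed molecules of the two sides at ωB97M-V/def2-TZVP//B3LYP-D3(BJ)/def2-SVP in the gas phase proved 2.2 kcal/mol too low. The path has a reaction energy that comes to -11.2 kcal/mol between the minima at the two ends of the path, in electronic energy at ωB97M-V/def2-TZVP//B3LYP-D3(BJ)/def2-SVP in the gas phase. It also has a reaction energy that comes to -3.9 kcal/mol between the minima at the two ends of the path, in electronic energy at B3LYP-D3(BJ)/def2-SVP in the gas phase.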